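`FC(F)(F)c1ccc([N:5]=[N+:6]=[N-:8])cc1.CC[C:1]#[C:3]C`

Both reactions start from the same aryl azide, `[N-:8]=[N+:6]=[N:5]c1ccc(C(F)(F)F)cc1`, with its trifluoromethyl group para to the azide, and both use an alkyne that carries a methyl group on C3. In both, N5, which bears the aryl ring, bonds to C3, and the terminal N8 bonds to C1. The three nitrogens and the two alkyne carbons close a triazole ring of five atoms. What differs is the group on C1: an ethyl group in `C[C:3]#[C:1]CC` and a methoxy group in `C[C:3]#[C:1]OC`. In one alkyne C1 is joined to a carbon of the group, in the other to its oxygen. N8-C1 is one of the two new bonds, so the varied group stands on an atom that gains a bond, and C3 is its direct neighbour. How high is the barrier in each member? What charge sits on C1 at each transition state, and what charge on C3? How evenly do the two new bonds form? Where does each step end?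

For the energies, barriers are counted from the complex of the two partners; unless something else is named they are given in electronic energy, in the gas phase, at ωB97M-V/def2-TZVP//B3LYP-D3(BJ)/def2-SVP. In the calculation, going from the ethyl member to the methoxy member raises the barrier in electronic energy above the complex of the two partners at ωB97M-V/def2-TZVP//B3LYP-D3(BJ)/def2-SVP in the gas phase by 1.8 kcal/mol, from 26.2 kcal/mol to 28.0 kcal/mol.

Now the two transition states, for which bond orders are Wiberg bond orders in the IAO basis and charges are IAO charges, at B3LYP-D3(BJ)/def2-SVP. As for their position on the path, the transition state is early in both members. Across the reacting atoms, the two members are about the same in the mean share of their change in bond order that the two forming bonds have made, the charge on N5 and the charge on N8, all at the transition state.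

The atom that carries the varied group comes next: at C1, the charge on C1 at the transition state of the methoxy member, 0.12 e, is more positive than that at the transition state of the ethyl member, -0.05 e. At its neighbour C3, the charge on C3 at the transition state of the ethyl member, -0.01 e, is more positive than that at the transition state of the methoxy member, -0.07 e. How evenly N5-C3 and N8-C1 form is the next question, and on that count the synchronicity at the transition state of the methoxy member, 0.89, is larger than that at the transition state of the ethyl member, 0.83.

Both paths end in a triazole, `CCc1nnn(-c2ccc(C(F)(F)F)cc2)c1C` for the ethyl member and `COc1nnn(-c2ccc(C(F)(F)F)cc2)c1C` for the methoxy member. For these two ends, the reaction energy in electronic energy between the minima at the two ends of the path at ωB97M-V/def2-TZVP//B3LYP-D3(BJ)/def2-SVP in the gas phase for the methoxy member, -74.0 kcal/mol, is lower than that for the ethyl member, -63.6 kcal/mol.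

How far do the barriers hang on the level of theory? The ethyl member has a barrier for the ethyl member of 21.6 kcal/mol in electronic energy above the complex of the two partners at B3LYP-D3(BJ)/def2-SVP in the gas phase. The methoxy member has a barrier for the methoxy member of 22.7 kcal/mol in electronic energy above the complex of the two partners at B3LYP-D3(BJ)/def2-SVP in the gas phase.

Does the charge on C3 go along with the barrier here?

In this pair the lower barrier in electronic energy above the complex of the two partners at ωB97M-V/def2-TZVP//B3LYP-D3(BJ)/def2-SVP in the gas phase goes with the less negative charge on C3 at the transition state.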